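`[H]/N=[N:9]/[CH3:2].[H]/N=[CH:8]\C`

The ring of atoms in which the bonds change has four members at the saddle point, H8, C2, N9 and C8, in this reaction: `[H]/N=[N:9]/[CH3:2].[H]/N=[CH:8]\C>>[CH4:2].[H]/N=[N:9]\[C:8](C)=N\[H]`. The steps of one class all share one pattern of changing bonds between the same elements; in this step a carbon-hydrogen bond forms, a carbon-nitrogen bond forms, a carbon-hydrogen bond breaks and a carbon-nitrogen bond breaks; the members are steps that start from two molecules, taken from a public data set and computed anew. In the steps of one class the same bonds change and the same ones share an atom; the members have at most 9 non-hydrogen atoms.

One molecule is methyldiazene, two nitrogens joined by a double bond. N9 carries the methyl carbon C2, and the other nitrogen carries a hydrogen. C2 has three hydrogens of its own, and its one bond to a heavier atom is the link to N9. The partner is the imine of acetaldehyde. Its carbon, C8, is double-bonded to a nitrogen that bears a hydrogen, and C8 also carries a methyl group and the hydrogen H8.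

Each of the two carbons trades one bond here. On the diazene side, the C2-N9 bond breaks. On the imine side, the C8-H8 bond breaks. H8 ends up on the methyl carbon: the C2-H8 bond forms. The freed positions on the other two atoms join up: the N9-C8 bond forms.

What comes out is methane, `[CH4:2]`, with H8 as the fourth hydrogen on C2, and a new chain, `[H]/N=[N:9]\[C:8](C)=N\[H]`. In that chain C8 bears N9 in place of H8, and N9 bears C8 in place of the methyl carbon.

In this class two molecules meet at the saddle point; its barriers here are measured from the separated molecules, at B3LYP-D3(BJ)/def2-SVP, on that level's own geometries and harmonic frequencies, each gas ideal at 1 atm, 298.15 K. A Gibbs free energy of activation adds to the electronic barrier the changes in zero-point energy, thermal enthalpy and, times minus the temperature, entropy. In electronic energy the barrier is 74.3 kcal/mol, in free energy 83.6 kcal/mol: this step's correction comes to +9.3 kcal/mol. By itself the entropy term is +12.4 kcal/mol: two molecules that moved freely are one unit at the saddle point, and that motion is now vibration. Counted over 60 of the class's steps, the correction has a median of +11.3 kcal/mol; the middle four fifths reach from +8.1 kcal/mol to +12.3 kcal/mol; the step told here lies inside that range. On a further step of the class add 11.3 kcal/mol to the electronic barrier and keep a margin of 3.2 kcal/mol: that held in at least four of five counted steps. The rule's answer for this step is 85.6 kcal/mol, the calculated barrier 83.6 kcal/mol; they part by 2.0 kcal/mol: inside the margin. B3LYP-D3(BJ)/def2-SVP puts this step's electronic barrier too low: on the same geometries ωB97M-V/def2-TZVP gives 86.1 kcal/mol.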